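`COC(=O)O[C@H]1C[C@H:3]2[CH:9]=[N:2][C@:5]1(C)[N:7]=[N:8]2`

The methyl group stands on C5, one of the two bridgehead carbons of the reactant, and the other bridgehead, C3, bears a hydrogen. Next to C5 lies a ring carbon that carries a methyl carbonate group through oxygen, and next to C3 lies a methylene carbon. The reaction as drawn is `COC(=O)O[C@H]1C[C@H:3]2[CH:9]=[N:2][C@:5]1(C)[N:7]=[N:8]2>>COC(=O)O[C@H]1C[CH:3]=[CH:9][N:2]=[C:5]1C.[N:8]#[N:7]`. The step drawn here, read from left to right, is a retro-Diels-Alder loss of dinitrogen from the bicyclic adduct of an azine and an alkene.

The reactant is a neutral bicyclic molecule with three bridges of two atoms each between C3 and C5. One bridge is the nitrogen pair N7 and N8, joined by a double bond, with N7 on C5 and N8 on C3. A second bridge is C9 and N2, joined by a carbon-nitrogen double bond, with C9 on C3 and N2 on C5; C9 bears one hydrogen and N2 bears none. The third bridge holds the methylene carbon on C3 and the carbonate-bearing carbon on C5, and its two atoms carry no labels. Three stereocentres are drawn: C3, C5 and the carbonate-bearing carbon.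

Two bonds break, both of them to the nitrogen pair: C5-N7 breaks, and N8-C3 breaks. N7-N8 rises to a triple bond, and these two atoms make up the second product, dinitrogen. In the remaining skeleton, C5-N2 rises to a double bond, C3-C9 rises to a double bond, and C9-N2 drops to a single bond. The new ring is six-membered, with five carbons and one nitrogen. Its C5 keeps the methyl group and now has no bond to a third ring neighbour beyond the carbonate-bearing carbon and N2, C3 and C9 bear one hydrogen each, and the carbonate-bearing carbon is the one stereocentre drawn.

Both barriers count from the reactant at its lowest located minimum, at B3LYP-D3(BJ)/def2-SVP, with geometries and harmonic frequencies of that level, as an ideal gas at 298.15 K and 1 atm; in this class one molecule passes through the saddle point. From electronic to Gibbs free energy a barrier adds three changes: zero-point energy, thermal enthalpy, and entropy times minus the temperature. In electronic energy 6.7 kcal/mol, in free energy 4.4 kcal/mol: this reaction's correction comes to -2.3 kcal/mol. The entropy term alone comes to -0.7 kcal/mol: a single molecule keeps its translation and nearly all its rotation on the way to the saddle point. In the 214 reactions counted for this class the median correction is -2.2 kcal/mol, four in five from -2.4 kcal/mol to -1.9 kcal/mol; here it lies inside that range. Among these reactions a correction of -2.2 kcal/mol brought the electronic barrier to the one in free energy, within a margin of 0.3 kcal/mol, in at least four cases in five. Here: 6.7 kcal/mol less 2.2 kcal/mol leaves 4.5 kcal/mol, against 4.4 kcal/mol computed: 0.1 kcal/mol apart, inside the margin.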